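`CO[C:5](=[CH2:6])/[CH:7]=[CH:4]/CCC/[CH:8]=[CH:9]/F`

Let us start with what is drawn on the board. A methoxy group sits on C5, which stands inside the chain C6, C5, C7, C4. C6 is a bare methylene end. A fluorine sits on C9, and a chain of three methylene carbons ties C4 to C8. Here is the reaction: `CO[C:5](=[CH2:6])/[CH:7]=[CH:4]/CCC/[CH:8]=[CH:9]/F>>CO[C:5]1=[CH:7][C@@H:4]2CCC[C@@H:8]2[C@@H:9](F)[CH2:6]1`.

The step drawn here, read from left to right, is an intramolecular Diels-Alder reaction.

Two bonds form, C6-C9 and C4-C8. C5-C7 rises to a double bond, while C6-C5, C7-C4 and C9-C8 each drop to a single bond. The product as drawn holds a six-membered ring fused to a five-membered ring.

What might we look for from these structures alone? The forecaster judged that the fluorine on C9 would be a weak activator. It also reasoned that the methoxy group on C5 would build no strong pairing with that partner. The forecaster concluded that the reaction would be essentially unactivated and that the tether would help by holding the partners near each other. The forecaster guessed a barrier to match. The forecaster argued that the tether would force C4 and C8 close first and that the fluorine lone pairs on C9 would resist the approach of C6. It expected C4-C8 to change before C6-C9. The forecaster assumed no strong polarization here, and it expected a central transition state. It also expected the whole path to run in a single stage.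

Now we walk along the path. The setting, unless another is named: electronic energy, B3LYP-D3(BJ)/def2-SVP, the gas phase, with a barrier measured from the minimum at the reactant end of the path. Bond orders are Wiberg bond orders in the IAO basis and charges are IAO charges.

Take C6-C9 and C4-C8: the point at 1% of the stretch of the path in which the bonds change has an electronic energy at B3LYP-D3(BJ)/def2-SVP in the gas phase of 11.8 kcal/mol above the minimum at the reactant end of the path, with 2.62 Å for C6-C9 (bond order 0.06), 2.65 Å for C4-C8 (0.05).

How high is the top of the climb? The calculation yields a 30.4 kcal/mol barrier in electronic energy above the minimum at the reactant end of the path at ωB97M-V/def2-TZVP//B3LYP-D3(BJ)/def2-SVP in the gas phase. Beside it stands a 24.8 kcal/mol barrier in electronic energy above the minimum at the reactant end of the path at B3LYP-D3(BJ)/def2-SVP in the gas phase. The blind forecast of 26.0 kcal/mol for the barrier in electronic energy above the minimum at the reactant end of the path at B3LYP-D3(BJ)/def2-SVP in the gas phase turned out 1.2 kcal/mol too high, which counts as a hit.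

Where does the transition state lie? 44% of the stretch of the path in which the bonds change lies before the transition state. The blind forecast that the transition state would be central does not hold: the two forming bonds have made 38% of their change in bond order at the transition state, on average: by that measure (under 40% early, over 60% late) it is early; where it lies on the way, in per cent of the stretch, is another measure. At the saddle point, the ring fusion at C4-C8 is cis.

Do C6-C9 and C4-C8 change together? C6-C9 reaches half of its change at 50% of the stretch of the path in which the bonds change, and C4-C8 reaches half of its change at 54% of that stretch. The blind forecast that C4-C8 would change before C6-C9 along the path stays open: the calculation does not settle it. For the path as a whole, the forecast that the path would run in one stage holds: along the path the bonds change in one stage.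

We look again at C6-C9 and C4-C8: the point at 75% of the stretch of the path in which the bonds change has an electronic energy at B3LYP-D3(BJ)/def2-SVP in the gas phase of 6.8 kcal/mol above the minimum at the reactant end of the path, with 1.80 Å for C6-C9 (bond order 0.84), 2.01 Å for C4-C8 (0.75). The path goes on beyond the point at 75% of that stretch: the energy there is still 42.3 kcal/mol above the minimum at the product end of the path. The calculation arrives at a -35.5 kcal/mol reaction energy in electronic energy between the minima at the two ends of the path at B3LYP-D3(BJ)/def2-SVP in the gas phase.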